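`C=[C:8]=[N+:7]([O-:2])[CH3:9]`

C9-O2 to make and C9-N7 to break: those are the two bonds at stake in `C=[C:8]=[N+:7]([O-:2])[CH3:9]>>C=[C:8]=[N:7][O:2][CH3:9]`. In this step, as in every member of its class, a carbon-oxygen bond forms and a carbon-nitrogen bond breaks; the members are steps that start from one molecule, all from a public data set and recomputed here. The sorting looks at the changing bonds and at which of them share an atom, at nothing beyond in the molecule; the members hold up to 10 non-hydrogen atoms. The reactant `C=[C:8]=[N+:7]([CH3:9])[O-:2]` has five non-hydrogen atoms and no ring. N7 is the branch point: it carries the formal plus charge and has three neighbours, C8 through a double bond, O2 through a single bond and the methyl carbon C9 through a single bond. O2 is terminal, carries the formal minus charge and has N7 as its one neighbour. C8 bears no hydrogen and stands between two double bonds, one to N7 and one to the unlabelled methylene end. C9 bears three hydrogens and is joined to nothing but N7. N7 and O2 are directly bonded, and the methyl group passes from the nitrogen to that neighbouring oxygen. What is new in the product `C=[C:8]=[N:7][O:2][CH3:9]` is C9-O2: O2 now bears the methyl group and stands neutral between N7 and C9, while N7, neutral as well, bears C8 and O2 alone. Electronic energies in the gas phase, barriers from the minimum at the reactant end of the path; both levels on geometries from B3LYP-D3(BJ)/def2-SVP. 66.3 kcal/mol at M06-2X/def2-TZVP, 64.5 kcal/mol at ωB97M-V/def2-TZVP: this step's barrier moves by -1.8 kcal/mol between the two. The 145 steps of its class computed alike show -2.1 kcal/mol in the median for that change, eight of ten between -3.2 kcal/mol and +0.1 kcal/mol: this step lies inside that span. A median move of -2.1 kcal/mol is less than the scatter around it: the allowance counts for more than the median; for a next step computed alike expect the barrier at ωB97M-V/def2-TZVP within 2.2 kcal/mol of its barrier at M06-2X/def2-TZVP plus the class's median: in the class itself that held for eight of ten or more of the steps. With nothing added this step's barriers at M06-2X/def2-TZVP and at ωB97M-V/def2-TZVP lie 1.8 kcal/mol apart; adding the median gives 64.2 kcal/mol and leaves 0.3 kcal/mol: within the allowance. This step is one of the 145 steps counted.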